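What is the barrier of the step `FC(F)[CH2:9][OH:3].C/[N:2]=[CH:6]/c1ccco1>>FC(F)[CH:9]=[O:3].C[NH:2][CH2:6]c1ccco1`, and how far does the number depend on the kind of energy and the level of theory?

In the alcohol `[OH:3][CH2:9]C(F)F`, C9 bears the hydroxyl group with O3 and H3, the hydrogen H9 and a difluoromethyl group. In the imine `C/[N:2]=[CH:6]/c1ccco1`, C6 bears a furan ring and N2 bears a methyl group. H9 moves from C9 to C6, and H3 moves from O3 to N2. H9-C9 and O3-H3 break, H9-C6 and H3-N2 form, C9-O3 rises to a double bond and C6-N2 drops to a single bond. The step drawn here, read from left to right, is an uncatalysed transfer of two hydrogens from an alcohol to an imine.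

The forecaster reasoned that both hydrogens would move together, so that the barrier would depend on hydride delivery by the alcohol and hydride uptake by the imine. The forecaster argued that the difluoromethyl group would make the loss of H9 as a hydride harder, and that the more acidic H3 would partly offset this penalty. Conjugation with the furan ring should make C6 less electrophilic, and the methyl group on N2 should add electron density there. The forecaster concluded that these features would raise the cost of reorganising the imine and push the barrier up. Turning the alcohol into the aldehyde was expected to cost energy, and the fluorines were expected to enlarge that cost. Reducing the imine to the amine should release energy, and the lost conjugation with the furan ring should diminish that gain. The forecaster concluded that the two would nearly cancel, and that the fluorinated aldehyde would tip the balance slightly uphill.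

For the numbers, the level is ωB97M-V/def2-TZVP//B3LYP-D3(BJ)/def2-SVP in the gas phase, the energies are given in electronic energy and a barrier is counted from the separated molecules, unless something else is named. The calculation gives a 29.4 kcal/mol barrier above the separated molecules, in electronic energy at ωB97M-V/def2-TZVP//B3LYP-D3(BJ)/def2-SVP in the gas phase. The blind forecast of 39.0 kcal/mol for the barrier in electronic energy above the separated molecules at ωB97M-V/def2-TZVP//B3LYP-D3(BJ)/def2-SVP in the gas phase came out 9.6 kcal/mol too high.

Zero-point energy comes next, with a 27.9 kcal/mol barrier above the separated molecules, in electronic energy with zero-point energy at ωB97M-V/def2-TZVP//B3LYP-D3(BJ)/def2-SVP in the gas phase. Enthalpy brings a 27.5 kcal/mol barrier above the separated molecules, in enthalpy at ωB97M-V/def2-TZVP//B3LYP-D3(BJ)/def2-SVP in the gas phase. Free energy brings a 40.0 kcal/mol barrier above the separated molecules, in free energy (harmonic, 1 atm) at ωB97M-V/def2-TZVP//B3LYP-D3(BJ)/def2-SVP in the gas phase. The treatment of low modes after Grimme places each vibration's entropy between that of a harmonic oscillator and that of a free rotor, the closer to the rotor the softer the vibration, while zero-point energy and enthalpy stay harmonic. With this treatment the calculation arrives at a 41.3 kcal/mol barrier above the separated molecules, in free energy (low modes after Grimme, 1 atm) at ωB97M-V/def2-TZVP//B3LYP-D3(BJ)/def2-SVP in the gas phase. The standard state enters last, with a 38.1 kcal/mol barrier above the separated molecules, in free energy (harmonic, 1 M) at ωB97M-V/def2-TZVP//B3LYP-D3(BJ)/def2-SVP in the gas phase and beside it a 39.4 kcal/mol barrier above the separated molecules, in free energy (low modes after Grimme, 1 M) at ωB97M-V/def2-TZVP//B3LYP-D3(BJ)/def2-SVP in the gas phase.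

The same structures can then carry other levels of theory, and on the geometries optimised at B3LYP-D3(BJ)/def2-SVP, the saddle point's and those of the minima on both sides, the barrier in electronic energy above the separated molecules in the gas phase comes to 18.5 kcal/mol at B3LYP-D3(BJ)/def2-SVP, 26.8 kcal/mol at B3LYP/6-31G(d), 17.8 kcal/mol at PBE0-D3(BJ)/def2-SVP, 26.4 kcal/mol at ωB97X-D/6-311+G(d,p) and 29.4 kcal/mol at ωB97M-V/def2-TZVP. Set against the geometry's own level, in electronic energy in the gas phase, the change from B3LYP-D3(BJ)/def2-SVP to B3LYP/6-31G(d)//B3LYP-D3(BJ)/def2-SVP raises the barrier, counted from the separated molecules, by 8.3 kcal/mol. In the same comparison, in electronic energy in the gas phase, the change from B3LYP-D3(BJ)/def2-SVP to ωB97X-D/6-311+G(d,p)//B3LYP-D3(BJ)/def2-SVP raises the barrier, counted from the separated molecules, by 7.9 kcal/mol. The third comparison stands apart: in electronic energy in the gas phase, the change from B3LYP-D3(BJ)/def2-SVP to PBE0-D3(BJ)/def2-SVP//B3LYP-D3(BJ)/def2-SVP moves the barrier, counted from the separated molecules, by 0.7 kcal/mol: the two values count as about the same.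

The step closes with a 12.1 kcal/mol reaction energy between the minima at the two ends of the path, in electronic energy at ωB97M-V/def2-TZVP//B3LYP-D3(BJ)/def2-SVP in the gas phase. The geometry's own level has a 15.8 kcal/mol reaction energy between the minima at the two ends of the path, in electronic energy at B3LYP-D3(BJ)/def2-SVP in the gas phase. The calculation also finds a 5.3 kcal/mol reaction energy between the separate, relaxed molecules of the two sides, in electronic energy at ωB97M-V/def2-TZVP//B3LYP-D3(BJ)/def2-SVP in the gas phase. As for where the step ends, the blind forecast of 4.0 kcal/mol for the reaction energy in electronic energy between the separate, relaxed molecules of the two sides at ωB97M-V/def2-TZVP//B3LYP-D3(BJ)/def2-SVP in the gas phase came out 1.3 kcal/mol too low, which counts as a hit.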